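`Br[C:9](=[CH2:4])[CH:2]=[O:1].C1[CH:5]=[CH:3]1>>Br[C:9]1=[CH:2][O:1][C@@H:3]2C[C@@H:5]2[CH2:4]1` and `CC[C:9](=[CH2:4])[CH:2]=[O:1].C1[CH:5]=[CH:3]1>>CC[C:9]1=[CH:2][O:1][C@@H:3]2C[C@@H:5]2[CH2:4]1`.

The two reactions drawn here belong to one class: read from left to right, each is a hetero-Diels-Alder reaction of a heterodiene with an alkene.

The alkene is the same in both reactions: cyclopropene, whose C5-C3 double bond lies in a three-membered ring. The heterodiene has the same chain of four atoms in both, O1, C2, C9 and C4, an aldehyde carbonyl joined through C9 to a terminal methylene. In each reaction two bonds form, C4-C5 and O1-C3, and no bond breaks. C5-C3 drops to a single bond, as do C2-O1 and C4-C9, while C9-C2 rises to a double bond. The one changed group sits on C9, an inner atom of the heterodiene: a bromine atom in the bromo member, an ethyl group in the ethyl member. C9 forms no new bond, and it stands next to C4, which forms one. Each product has a six-membered ring of O1, C2, C9, C4, C5 and C3, fused at C5-C3 to the three-membered ring, with the bromine atom or the ethyl group still on C9.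

The two barriers have the same kind of zero: the separated molecules; every barrier below is an electronic energy at B3LYP-D3(BJ)/def2-SVP; each structure is the one optimised in the gas phase, with the solvent model added by a single-point calculation; which barrier is the lower is said only for gaps over 1.0 kcal/mol.

In the gas phase the barrier is 8.0 kcal/mol for the bromo member and 12.0 kcal/mol for the ethyl member; between the two lies a gap of 4.0 kcal/mol, the bromo member being the lower.

In a conductor-like polarizable continuum model of acetonitrile the calculation gives 10.3 kcal/mol for the bromo member and 13.0 kcal/mol for the ethyl member, a gap of 2.7 kcal/mol with the bromo member as the lower.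

The bromo member's barrier moves by +2.3 kcal/mol from the gas phase to the conductor-like model of acetonitrile, the ethyl member's by +1.0 kcal/mol; the ethyl member's barrier less the bromo member's makes a gap of +4.0 kcal/mol before the change and of +2.7 kcal/mol after, a move of 1.3 kcal/mol.

Taking the counted pairs of the class together, 110 pairs of 138 reactions, by size, the median move is 1.0 kcal/mol for a barrier and 0.5 kcal/mol for a gap, and eight gaps of ten move by 1.3 kcal/mol or less; the order that is called in the gas phase, in 65 pairs, stands in the conductor-like model of acetonitrile in 63, is turned round in none and is too close to call in 2; this pair is among those counted.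

Should a further pair of this class come up, take the gap in the gas phase as the estimate of the gap in the conductor-like model of acetonitrile, usually to within 1.3 kcal/mol; against a gap's 0.5 kcal/mol, a barrier's own median move is 1.0 kcal/mol: twice as much or more; what is counted is what the change of medium does to a pair's gap, not the error of the continuum model.

This pair's own move of the gap, 1.3 kcal/mol, lies within the 1.3 kcal/mol that covers eight cases of ten; the order of the two holds, with the bromo member the lower in the gas phase as in the conductor-like model of acetonitrile.

How often such an estimate holds was counted on some computed cases of the class; for further cases it may hold less often.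

The members are compared by their exo transition states, and the endo ones are left out.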